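`F[C:8]F.CC(=O)[C:3](C)=[CH2:1]`

We have two bonds to make, C8-C1 and C8-C3, and the whole step goes on the board in one line: `F[C:8]F.CC(=O)[C:3](C)=[CH2:1]>>CC(=O)[C@:3]1(C)[C:8](F)(F)[CH2:1]1`. Nothing is drawn as breaking, and C1-C3 drops to a single bond. The step drawn here, read from left to right, is an addition of a singlet carbene to an alkene (cyclopropanation).

Let us read the two partners slowly. In `F[C:8]F` the carbon C8 carries two fluorines and has only those two bonds. In `CC(=O)[C:3](C)=[CH2:1]` the carbon C1 is a methylene end, double-bonded to C3, and C3 also bears a methyl group and the carbonyl group. Both new bonds end at C8, so C8 goes from two bonds to four. C1 keeps its two hydrogens. C3 ends up with four carbon neighbours: C1, C8, the methyl carbon and the carbonyl carbon. In `CC(=O)[C@:3]1(C)[C:8](F)(F)[CH2:1]1` the atoms C1, C3 and C8 are all joined to each other. The product holds a three-membered ring. The carbonyl group stays on C3, drawn alike on both sides of the arrow.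

The transition state in the calculation is s-trans: the non-reacting carbonyl group on C3 has its oxygen on the side of its bond to C3 away from the double bond C1-C3.

Now we need the conventions for the numbers we are about to write up. Here energies are given in electronic energy at B3LYP-D3(BJ)/def2-SVP in the gas phase and a barrier is counted from the complex of the two partners, unless something else is named. Also, by bond order is meant the Wiberg bond order in the IAO basis. In the calculation, along the path the bonds change in one stage.

Watching C8 against C1 and C3, we note that at 1% of the stretch of the path in which the bonds change, the electronic energy at B3LYP-D3(BJ)/def2-SVP in the gas phase is 0.8 kcal/mol above the complex of the two partners, with C8-C1 at 2.61 Å (bond order 0.09), C8-C3 at 2.96 Å (0.07).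

Where on the path does the transition state lie? The transition state lies at 34% of the stretch of the path in which the bonds change.

And how high is it? The calculation finds a barrier that comes to 3.7 kcal/mol in electronic energy above the complex of the two partners at B3LYP-D3(BJ)/def2-SVP in the gas phase. Right beside it stands a barrier that comes to 10.2 kcal/mol in electronic energy above the complex of the two partners at ωB97M-V/def2-TZVP//B3LYP-D3(BJ)/def2-SVP in the gas phase.

Is that transition state early or late by bond order? At the transition state the two forming bonds stand, on average, at 34% of their change in bond order; under 40% counts as early and over 60% as late, so it is early; the per cent of the stretch measures something else, the place on the way.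

Back at C8, with C1 and C3 in view, we read that at 50% of the stretch of the path in which the bonds change, the electronic energy at B3LYP-D3(BJ)/def2-SVP in the gas phase is 0.1 kcal/mol above the complex of the two partners, with C8-C1 at 1.75 Å (bond order 0.73), C8-C3 at 2.46 Å (0.43).

The path goes on beyond the point at 50% of that stretch: the energy there is still 48.8 kcal/mol above the minimum at the product end of the path. For the whole step we have a reaction energy that comes to -48.7 kcal/mol in electronic energy between the minima at the two ends of the path at B3LYP-D3(BJ)/def2-SVP in the gas phase.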